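`C[CH:4]1[C:5](=O)[CH2:9][C:3]1=O`

A methyl group and one hydrogen sit on C4, which stands between the two carbonyl carbons C3 and C5, in the step `C[CH:4]1[C:5](=O)[CH2:9][C:3]1=O>>C[CH:4]=[C:5]=O.O=[C:3]=[CH2:9]`. In this step two carbon-carbon bonds break and two carbon-carbon single bonds become double bonds; the steps of its class, steps that start from one molecule, taken from two public data sets and computed anew, all share this pattern of bonds between the same elements. Membership goes by the changing bonds and by which of them share an atom, not by what else the molecule bears; the largest member has 10 non-hydrogen atoms. The reactant `C[CH:4]1[C:5](=O)[CH2:9][C:3]1=O` is a methyl-substituted cyclobutanedione, a four-membered carbon ring that runs C4, C5, C9, C3 and back to C4. Each of C5 and C3 bears a doubly bonded oxygen, and these two oxygens are the only heteroatoms in the molecule, both outside the ring. C9, the methylene carbon, bears two hydrogens and joins C5 to C3. The bonds that break are C4-C3 and C9-C5, two ring bonds that share no atom. C4-C5 rises to a double bond, and C9-C3 rises to a double bond. At the saddle point the reacting atoms C4, C5, C9 and C3 form a ring of four atoms. In the products the ring is gone, and two ketenes stand in its place: methylketene `C[CH:4]=[C:5]=O`, which holds C4 and C5, and ketene `[CH2:9]=[C:3]=O`, which holds C9 and C3. C5 and C3 each now carry two double bonds, one to oxygen and one to carbon. The geometries come from B3LYP-D3(BJ)/def2-SVP; the barriers, electronic energies in the gas phase, count from the minimum at the reactant end of the path. This step's barrier is 41.4 kcal/mol at B3LYP-D3(BJ)/def2-SVP and 44.7 kcal/mol at ωB97M-V/def2-TZVP: it moves by +3.3 kcal/mol. Its class, 67 steps computed alike, has a median of +4.6 kcal/mol for that change, with eight of ten from +2.3 kcal/mol to +6.7 kcal/mol: this step lies inside that span. For a next step of this class computed alike, add the class's median to its barrier at B3LYP-D3(BJ)/def2-SVP and allow 2.3 kcal/mol either way for the barrier at ωB97M-V/def2-TZVP: of the steps counted, eight of ten or more bear that out. If nothing is added, this step's barrier at B3LYP-D3(BJ)/def2-SVP is 3.3 kcal/mol off the one at ωB97M-V/def2-TZVP; adding the median gives 46.0 kcal/mol and leaves 1.3 kcal/mol: within the allowance. This step is itself among the 67 steps counted.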